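Let us put the two partners on the board. In `[H]/[C-:9]=[N+:2](N)/C=N\[H]`, C9 carries one hydrogen and a formal negative charge, and it is double-bonded to N2, which carries the formal positive charge. N2 also bears an amino group and a one-carbon group with a carbon-nitrogen double bond. In `C=[CH:7]C`, C7 is the middle carbon: it carries H7 and a methyl group, and it is double-bonded to a methylene end. Now look across at `[H]/N=C\[N:2](N)[CH2:9][C:7](=C)C`. There C9 stands between N2 and C7 and holds the former H7, while C7 still has its methyl group and its methylene end. In the same step, C9-H7 and C9-C7 form, C7-H7 breaks and C9-N2 drops to a single bond. At the saddle point, three of the four named atoms form a ring, and a bond that changes lies outside it.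

We have that saddle point, and the minima on both sides, optimised at B3LYP-D3(BJ)/def2-SVP in the gas phase. Every other level we discuss is a single point on those geometries. How high is the saddle point above the two partners? And by how much does that number differ from level to level?

For all that comes next, barriers are counted from the separated molecules; unless something else is named they are given in electronic energy, in the gas phase, at B3LYP-D3(BJ)/def2-SVP. Our starting figure is a barrier in electronic energy above the separated molecules at B3LYP-D3(BJ)/def2-SVP in the gas phase that comes to 13.7 kcal/mol.

Next on the board, with the basis set unchanged, we write B3LYP/def2-SVP. Here the step has a barrier in electronic energy above the separated molecules at B3LYP/def2-SVP//B3LYP-D3(BJ)/def2-SVP in the gas phase that comes to 19.5 kcal/mol. Going from B3LYP-D3(BJ)/def2-SVP to B3LYP/def2-SVP//B3LYP-D3(BJ)/def2-SVP, in electronic energy in the gas phase, raises the barrier, counted from the separated molecules, by 5.8 kcal/mol.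

Two levels remain, and each has a different functional and a different basis set. We take M06-2X/def2-TZVP now, and the step has a barrier in electronic energy above the separated molecules at M06-2X/def2-TZVP//B3LYP-D3(BJ)/def2-SVP in the gas phase that comes to 20.0 kcal/mol. Going from B3LYP-D3(BJ)/def2-SVP to M06-2X/def2-TZVP//B3LYP-D3(BJ)/def2-SVP, in electronic energy in the gas phase, raises the barrier, counted from the separated molecules, by 6.4 kcal/mol.

Our final entry is a barrier in electronic energy above the separated molecules at ωB97M-V/def2-TZVP//B3LYP-D3(BJ)/def2-SVP in the gas phase that comes to 21.0 kcal/mol. Going from B3LYP-D3(BJ)/def2-SVP to ωB97M-V/def2-TZVP//B3LYP-D3(BJ)/def2-SVP, in electronic energy in the gas phase, raises the barrier, counted from the separated molecules, by 7.3 kcal/mol.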